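`C/[C:6]([CH:3]=[N+:1]=[N-:2])=[CH:9]\N`

Five atoms carry every change in this step: C9, C6, C3, N1 and N2, and at the saddle point these reacting atoms form a ring of five. The open chain is `C/[C:6]([CH:3]=[N+:1]=[N-:2])=[CH:9]\N`. Its diazo group hangs on C3, with N2 as the terminal nitrogen, and C9, the carbon that bears the amino group, stands at the other end of the chain.

What has to happen for the chain to close? C9-N2 forms, and this is the one new bond of the step. In the drawing C9-C6 drops to a single bond, C6-C3 rises to a double bond, and C3-N1 drops to a single bond. The outcome is `C[C:6]1=[CH:3][N:1]=[N:2][CH:9]1N`, in which C9 holds the amino group and C6 the methyl group.

Where do the structures come from? The saddle point and the minima on both sides of it were optimised at B3LYP-D3(BJ)/def2-SVP. Every other level named below enters as a single point on those structures. Before any energy is named, the convention: unless something else is named, an energy here is an electronic energy at B3LYP-D3(BJ)/def2-SVP in the gas phase, and a barrier is counted from the minimum at the reactant end of the path.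

How high is the barrier, and how does its value depend on the level that is asked? Two other levels are at hand, and the shifts come before the barriers themselves.

What does taking away the dispersion term do to the number, with the same basis set kept? In the calculation, set against B3LYP-D3(BJ)/def2-SVP, B3LYP/def2-SVP//B3LYP-D3(BJ)/def2-SVP moves the barrier, counted from the minimum at the reactant end of the path, by 0.8 kcal/mol, which counts as about the same, both in electronic energy in the gas phase.

What does the third level do? Here, set against B3LYP-D3(BJ)/def2-SVP, M06-2X/def2-TZVP//B3LYP-D3(BJ)/def2-SVP raises the barrier, counted from the minimum at the reactant end of the path, by 4.3 kcal/mol, both in electronic energy in the gas phase.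

Which barriers stand behind these shifts? Keeping the structures of the saddle point and of the minima on both sides as B3LYP-D3(BJ)/def2-SVP gave them, the barrier in electronic energy above the minimum at the reactant end of the path in the gas phase is 20.8 kcal/mol at B3LYP-D3(BJ)/def2-SVP, 21.6 kcal/mol at B3LYP/def2-SVP and 25.1 kcal/mol at M06-2X/def2-TZVP.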